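Exam question: for the step `Fc1ccc([C:8]#[N+:2][O-:3])cc1.c1csc([C:4]#[CH:9])c1>>Fc1ccc(-[c:8]2[n:2][o:3][cH:9][c:4]2-c2cccs2)cc1`, what does the barrier come to at each level of theory, and what does each change of level do to it?

C8-C4 and O3-C9 are the two bonds that have to be made, and the drawing shows no bond that has to break. In the first reactant, C8 carries the fluorinated benzene ring and is triple-bonded to N2, which is bonded to O3. In the second reactant, C4 carries the thiophene ring and is triple-bonded to C9, which bears a hydrogen. In the product, C8, N2, O3, C9 and C4 stand in one five-membered ring, with the fluorinated benzene ring on C8 and the thiophene ring on C4. As drawn, from left to right, this step is a 1,3-dipolar cycloaddition of a nitrile oxide to an alkyne.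

The saddle point and the minima on both sides were optimised at B3LYP-D3(BJ)/def2-SVP, and at that saddle point the reacting atoms form a ring of five atoms. Every other level is a single point on these geometries. For the energies that come next, energies are given in electronic energy at B3LYP-D3(BJ)/def2-SVP in the gas phase and a barrier is counted from the separated molecules, unless something else is named.

What does a change of level do to the barrier, and in which direction? The first single point keeps the functional and changes the basis set. In electronic energy in the gas phase, the change from B3LYP-D3(BJ)/def2-SVP to B3LYP-D3(BJ)/6-31G(d)//B3LYP-D3(BJ)/def2-SVP lowers the barrier, counted from the separated molecules, by 1.7 kcal/mol. The two remaining levels change both functional and basis set. In electronic energy in the gas phase, the change from B3LYP-D3(BJ)/def2-SVP to M06-2X/def2-TZVP//B3LYP-D3(BJ)/def2-SVP raises the barrier, counted from the separated molecules, by 8.0 kcal/mol. In electronic energy in the gas phase, the change from B3LYP-D3(BJ)/def2-SVP to ωB97X-D/def2-TZVP//B3LYP-D3(BJ)/def2-SVP raises the barrier, counted from the separated molecules, by 6.9 kcal/mol.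

And the barriers themselves, in the same order of levels? The barrier in electronic energy above the separated molecules in the gas phase, always with the saddle point and the minima on both sides as optimised at B3LYP-D3(BJ)/def2-SVP, comes to 10.3 kcal/mol at B3LYP-D3(BJ)/def2-SVP, 8.6 kcal/mol at B3LYP-D3(BJ)/6-31G(d), 18.3 kcal/mol at M06-2X/def2-TZVP and 17.2 kcal/mol at ωB97X-D/def2-TZVP.

One question remains for these levels: how much energy separates the two sides of the step? The calculation arrives at a reaction energy that comes to -78.2 kcal/mol in electronic energy between the separate, relaxed molecules of the two sides at B3LYP-D3(BJ)/def2-SVP in the gas phase. Next stands a reaction energy that comes to -82.2 kcal/mol in electronic energy between the separate, relaxed molecules of the two sides at B3LYP-D3(BJ)/6-31G(d)//B3LYP-D3(BJ)/def2-SVP in the gas phase. Then come a reaction energy that comes to -77.3 kcal/mol in electronic energy between the separate, relaxed molecules of the two sides at M06-2X/def2-TZVP//B3LYP-D3(BJ)/def2-SVP in the gas phase and a reaction energy that comes to -79.5 kcal/mol in electronic energy between the separate, relaxed molecules of the two sides at ωB97X-D/def2-TZVP//B3LYP-D3(BJ)/def2-SVP in the gas phase.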